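In `CN1[CH2:3][CH:7]=[C:9](Oc2ccccc2)[CH2:6]1>>Cn1[cH:3][cH:7][c:9](Oc2ccccc2)[cH:6]1.[H][H]`, H3-H6 is the bond to be made, and H3-C3 and C6-H6 are the bonds to be broken. The step drawn here, read from left to right, is a loss of dihydrogen from a five-membered ring (a 1,4-elimination across the ring).

The reactant `CN1[CH2:3][CH:7]=[C:9](Oc2ccccc2)[CH2:6]1` is a neutral five-membered ring of one nitrogen and four carbons, C3, C7, C9 and C6. The ring nitrogen stands between C3 and C6 and carries a methyl group. C3 and C6 are the two saturated ring carbons, methylene groups as drawn: H3 is one of the pair of hydrogens on C3, and H6 is one of the pair on C6. C7 and C9 share the one double bond of the ring. C7 bears one hydrogen. C9 bears none; it carries an oxygen, and that oxygen links the ring to an unsubstituted phenyl group. The two carbons that give up a hydrogen are not bonded to each other: the nitrogen lies between them on one side of the ring, and C7 and C9 lie between them on the other.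

The hydrogens H3 and H6 stand on those separate carbons in the reactant and are bonded to each other in the product dihydrogen. H3-C3 breaks, C6-H6 breaks, and H3-H6 forms. Written with alternating bonds, the ring changes in three places: C3-C7 rises to a double bond, C9-C6 rises to a double bond, and C7-C9 drops to a single bond. No bond of the ring breaks, and none forms. The methyl group and the phenoxy group stay in place on the nitrogen and on C9.

What is new in `Cn1[cH:3][cH:7][c:9](Oc2ccccc2)[cH:6]1` is a pyrrole ring, in which C3 and C6 each bear one hydrogen. The second product is `[H][H]`.

Both barriers count from the reactant at its lowest located minimum, at B3LYP-D3(BJ)/def2-SVP, with geometries and harmonic frequencies of that level, as an ideal gas at 298.15 K and 1 atm; in this class one molecule passes through the saddle point. The Gibbs free energy of activation is the electronic barrier plus the changes in zero-point energy and thermal enthalpy, plus the entropy term, which is minus the temperature times the change in entropy. This reaction's barrier: 47.0 kcal/mol in electronic energy, 42.9 kcal/mol in free energy; the correction is -4.1 kcal/mol. Four in five of 159 counted reactions of the class show a correction from -4.8 kcal/mol to -3.7 kcal/mol, median -4.1 kcal/mol; here it lies inside that range. For a further reaction of the class: its electronic barrier less 4.1 kcal/mol, margin 0.7 kcal/mol: enough in at least four of five counted reactions. Here: 47.0 kcal/mol less 4.1 kcal/mol leaves 42.9 kcal/mol, against 42.9 kcal/mol computed: 0.0 kcal/mol apart, inside the margin.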